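Question: for the ring-forming addition `FC(F)(F)[C:3]([CH:6]=[CH2:4])=[CH2:7].COC(=O)[CH:5]=[CH2:8]>>COC(=O)[C@H:5]1[CH2:7][C:3](C(F)(F)F)=[CH:6][CH2:4][CH2:8]1`, how high is the barrier at the level that gave the structures, and what do the other levels give for the same structures?

Answer. Start from the structures as drawn. The diene `FC(F)(F)[C:3]([CH:6]=[CH2:4])=[CH2:7]` carries a trifluoromethyl group on C3, an inner carbon of the four-carbon chain; C3 is joined to the methylene end C7 and to C6, and C6 is joined to the methylene end C4. The alkene `COC(=O)[CH:5]=[CH2:8]` carries a methyl ester group on C5, while C8 is an unsubstituted methylene end. In the product `COC(=O)[C@H:5]1[CH2:7][C:3](C(F)(F)F)=[CH:6][CH2:4][CH2:8]1` the ester-bearing C5 is attached to C7, the neighbour of the trifluoromethyl-bearing C3, and C8 is attached to C4. Two bonds form: C4-C8 forms and C7-C5 forms. Of the former double bonds, C4-C6 drops to a single bond, C3-C7 drops to a single bond and C8-C5 drops to a single bond, while C6-C3 rises to a double bond. The product is a cyclohexene.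

At the saddle point the reacting atoms form a ring of six atoms, in an exo arrangement with the diene s-cis. The saddle point and the minima on both sides were optimised at B3LYP-D3(BJ)/def2-SVP in the gas phase; every other level is a single point on those geometries.

How high is the climb, and how does the number differ between levels? On conventions, what follows is electronic energy at B3LYP-D3(BJ)/def2-SVP in the gas phase wherever nothing else is named, with each barrier counted from the separated molecules. The optimisation level yields a barrier of 8.5 kcal/mol in electronic energy above the separated molecules at B3LYP-D3(BJ)/def2-SVP in the gas phase, next to a reaction energy of -49.9 kcal/mol in electronic energy between the separate, relaxed molecules of the two sides at B3LYP-D3(BJ)/def2-SVP in the gas phase.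

What does the dispersion term contribute? Leaving it out, one obtains a barrier of 17.5 kcal/mol in electronic energy above the separated molecules at B3LYP/def2-SVP//B3LYP-D3(BJ)/def2-SVP in the gas phase. At B3LYP-D3(BJ)/def2-SVP, in electronic energy, the D3(BJ) dispersion term lowers the barrier, counted from the separated molecules, by 9.0 kcal/mol.

What comes with the other basis set? On the same geometries the result is a barrier of 11.9 kcal/mol in electronic energy above the separated molecules at B3LYP-D3(BJ)/def2-TZVP//B3LYP-D3(BJ)/def2-SVP in the gas phase. Set against B3LYP-D3(BJ)/def2-SVP, B3LYP-D3(BJ)/def2-TZVP//B3LYP-D3(BJ)/def2-SVP raises the barrier, counted from the separated molecules, by 3.3 kcal/mol, both in electronic energy in the gas phase. Its companion value is a reaction energy of -42.3 kcal/mol in electronic energy between the separate, relaxed molecules of the two sides at B3LYP-D3(BJ)/def2-TZVP//B3LYP-D3(BJ)/def2-SVP in the gas phase.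

Next come the two levels of the second family. Set against B3LYP-D3(BJ)/def2-SVP, PBE0-D3(BJ)/def2-SVP//B3LYP-D3(BJ)/def2-SVP lowers the barrier, counted from the separated molecules, by 1.8 kcal/mol, both in electronic energy in the gas phase. Set against B3LYP-D3(BJ)/def2-SVP, PBE0-D3(BJ)/def2-TZVP//B3LYP-D3(BJ)/def2-SVP moves the barrier, counted from the separated molecules, by 0.4 kcal/mol, which counts as about the same, both in electronic energy in the gas phase.

One level remains. Here the calculation finds a barrier of 14.2 kcal/mol in electronic energy above the separated molecules at M06-2X/def2-TZVP//B3LYP-D3(BJ)/def2-SVP in the gas phase, beside a reaction energy of -48.3 kcal/mol in electronic energy between the separate, relaxed molecules of the two sides at M06-2X/def2-TZVP//B3LYP-D3(BJ)/def2-SVP in the gas phase. Set against B3LYP-D3(BJ)/def2-SVP, M06-2X/def2-TZVP//B3LYP-D3(BJ)/def2-SVP raises the barrier, counted from the separated molecules, by 5.7 kcal/mol, both in electronic energy in the gas phase.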